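Question: which bonds change in `C=[C:1](/[CH:9]=[C:7](\N)NC)[CH2:3][NH2:5]>>[NH:5]=[CH2:3].C=[C:1]=[CH:9][CH:7](N)NC`, and what does the calculation give for its barrier and for the steps of its class? C7-H5 has to be made, and N5-H5 and C3-C1 have to be broken. This step is classed by the bonds that change in it: a carbon-hydrogen bond forms, a carbon-carbon bond breaks, a hydrogen-nitrogen bond breaks, a carbon-carbon single bond becomes a double bond, a carbon-nitrogen single bond becomes a double bond and a carbon-carbon double bond becomes a single bond; the other members are steps that start from one molecule, taken from two public data sets and computed anew, that share this pattern. The class takes in which changing bonds share an atom and leaves out all else in a structure; in size the members go up to 10 non-hydrogen atoms. The reactant `C=[C:1](/[CH:9]=[C:7](\N)NC)[CH2:3][NH2:5]` is one open-chain molecule, a diene in which C1 and C9 are joined by a single bond. C1 bears a terminal methylene group through a double bond, and it bears C3 through a single bond. C3 is a methylene carbon carrying the amino nitrogen N5, and H5 is one of the two hydrogens on N5. C9 bears one hydrogen and a double bond to C7. C7 carries an amino group and a methylamino group and has no hydrogen. The loss of C3-C1 splits the chain into two molecules. C3-N5 rises to a double bond, C1-C9 rises to a double bond and C7-C9 drops to a single bond. At the saddle point the reacting atoms H5, N5, C3, C1, C9 and C7 form a ring of six atoms. One product, `[CH2:3]=[NH:5]`, is methanimine, with two hydrogens on C3 and one on N5. The other, `C=[C:1]=[CH:9][CH:7](N)NC`, is an allene with C1 as its central carbon, and its C7 is a saturated carbon bearing the former H5 and both nitrogen groups. Both barriers are electronic energies in the gas phase, counted from the minimum at the reactant end of the path, on geometries from B3LYP-D3(BJ)/def2-SVP. -1.2 kcal/mol: by so much this step's barrier moves from B3LYP/def2-SVP, 74.0 kcal/mol, to B3LYP-D3(BJ)/def2-SVP, 72.8 kcal/mol. Among the 62 steps of its class computed alike the median move is -0.8 kcal/mol; between -1.5 kcal/mol and -0.2 kcal/mol lie eight of ten: this step lies inside that span. The rule to carry over to a next step of this class computed alike: barrier at B3LYP/def2-SVP plus the class's median gives the barrier at B3LYP-D3(BJ)/def2-SVP, within 0.7 kcal/mol for eight of ten or more of the steps counted. Taken as it is, this step's barrier at B3LYP/def2-SVP misses the one at B3LYP-D3(BJ)/def2-SVP by 1.2 kcal/mol; with the median added the sum reads 73.2 kcal/mol and misses by 0.4 kcal/mol: within the allowance. This step is one of the 62 steps counted.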